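`O=[c:7]1[o:6][n:4][c:8](-[c:2]2ccc(C(F)F)cc2)[o:5]1>>O=[C:7]=[O:6].FC(F)c1cc[c:2]([N:4]=[C:8]=[O:5])cc1`

`CCOc1cc[c:2](-[c:8]2[n:4][o:6][c:7](=O)[o:5]2)cc1>>CCOc1cc[c:2]([N:4]=[C:8]=[O:5])cc1.O=[C:7]=[O:6]`

The two reactions drawn here belong to one class: read from left to right, each is a loss of carbon dioxide from a dioxazolone to an isocyanate (the Lossen type).

The single change between the two structures is one group on the benzene ring: the difluoromethyl member carries a difluoromethyl group, and the ethoxy member carries an ethoxy group, bound to the ring through its oxygen. Each reactant is a benzene ring with two substituents in para relation. One is the changed group; the other is a five-membered dioxazolone ring of two carbons, two oxygens and one nitrogen. The benzene carbon C2 is bonded to C8 of that ring. Passing round the ring from C8, one meets N4, O6, C7 and O5, and O5 closes back onto C8. C7 also bears a carbonyl oxygen outside the ring. The same bonds change in both members: C2-N4 forms, while C2-C8, N4-O6 and C7-O5 break. C8-O5 rises to a double bond, and O6-C7 rises to a double bond as well. The changed group stands on the ring carbon para to C2, three ring bonds from that atom; it is further off, on neither an atom that gains or loses a bond nor a neighbour of one. The products of each member are carbon dioxide, built from C7, O6 and the carbonyl oxygen, and an aryl isocyanate, in which N4 is bonded to C2 and to C8, and C8 to O5. Each isocyanate carries its member's group para to C2.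

All barriers here come from one level, B3LYP-D3(BJ)/def2-SVP, in the gas phase; at 1.0 kcal/mol or less a gap counts as too close to call; the zero of both barriers is the reactant at its lowest located minimum; both kinds of energy rest on the geometries computed at B3LYP-D3(BJ)/def2-SVP, and the harmonic frequencies are computed there too; for the free energies every molecule counts as an ideal gas at 1 atm and 298.15 K. The difluoromethyl member comes to a barrier of 42.4 kcal/mol in electronic energy, the ethoxy member to one of 41.3 kcal/mol: the ethoxy member has the lower barrier, by 1.1 kcal/mol. In free energy one finds a barrier of 37.7 kcal/mol for the difluoromethyl member and of 36.8 kcal/mol for the ethoxy member; with 0.9 kcal/mol between the two, the barriers are too close to call. The barriers move by -4.7 kcal/mol for the difluoromethyl member and by -4.5 kcal/mol for the ethoxy member between electronic energy and free energy; the gap, the ethoxy member's barrier less the difluoromethyl member's, goes from -1.1 kcal/mol to -0.9 kcal/mol: a move of 0.2 kcal/mol. Among 269 counted pairs that 190 reactions of the class form, a barrier's move has a median size of 4.3 kcal/mol, a gap's move one of 0.2 kcal/mol, and eight of ten gaps move by no more than 0.5 kcal/mol; 63 of the pairs have a gap that is called in electronic energy: in free energy the order is kept in 36 of these, turned round in none and too close to call in 27; the class's count takes in this pair too. Where a further pair of the class comes in, take the gap in electronic energy as the estimate of the gap in free energy, usually to within 0.5 kcal/mol; against a gap's 0.2 kcal/mol, a barrier's own median move is 4.3 kcal/mol: twice as much or more; these numbers are on the change of the kind of energy alone, not on how true the harmonic treatment is. This pair's gap moves by 0.2 kcal/mol, within the allowance of 0.5 kcal/mol; the pair's order, called in electronic energy, comes too close to call in free energy.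

How often such an estimate holds was counted on some computed cases of the class; for further cases it may hold less often.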